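Student: What exactly comes apart in this ring, atom by atom, and what does the calculation make of the step?

Tutor: Take the groups at the reacting atoms, as they stand in `c1coc([C:3]2=[CH:1][C:10](=[O:7])[C:9](=[O:8])[O:2]2)n1>>c1coc([C:3]([CH:1]=[C:10]=[O:7])=[O:2])n1.[C-:9]#[O+:8]`: C9 bears the carbonyl oxygen O8 and is bonded to the ring oxygen O2 and to C10, and C10 bears its own carbonyl oxygen, O7. As drawn, from left to right, this step is a loss of carbon monoxide from a furan-2,3-dione to an alpha-oxoketene. The reactant `[O:7]=[C:10]1[CH:1]=[C:3](c2ncco2)[O:2][C:9]1=[O:8]` is a five-membered ring of one oxygen and four carbons. Going round it from the oxygen, the atoms are O2, C3, C1, C10 and C9, with a double bond between C3 and C1. C3 carries an oxazole ring, attached through the carbon that lies between that ring's oxygen and nitrogen. The product side has two molecules: the open chain `[O:7]=[C:10]=[CH:1][C:3](=[O:2])c1ncco1` and carbon monoxide, `[C-:9]#[O+:8]`. Two bonds break, O2-C9 and C9-C10, and no new pair of atoms becomes bonded. C9-O8 is drawn as a triple bond in carbon monoxide, with a negative formal charge on C9 and a positive one on O8. In the open chain, O2-C3 rises to a double bond, C1-C3 drops to a single bond and C10-C1 rises to a double bond, which gives the ketene unit of C1, C10 and O7 on the ketone carbon C3.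

The comparison is of electronic energies in the gas phase; the geometries come from B3LYP-D3(BJ)/def2-SVP and stay the same at both levels; by reaction energy is meant the difference between the separate, relaxed molecules of the two sides. For this step the calculation gives a reaction energy of 18.5 kcal/mol at B3LYP-D3(BJ)/def2-SVP and of 10.4 kcal/mol at ωB97M-V/def2-TZVP, a shift of -8.1 kcal/mol. Among the 350 steps counted for this class, the median shift is -8.0 kcal/mol, with eight of ten between -8.7 kcal/mol and -6.3 kcal/mol; among those counted, this step lies inside that span. Given a further step of the class, the class's rule gives its reaction energy at ωB97M-V/def2-TZVP as the one at B3LYP-D3(BJ)/def2-SVP less 8.0 kcal/mol, with a margin of 1.7 kcal/mol, that span's farthest reach from its median; it is the shift's spread that the margin measures: how near either level comes to the true value is another matter. Worked on this step, 18.5 kcal/mol less 8.0 kcal/mol makes 10.5 kcal/mol; the calculation at ωB97M-V/def2-TZVP has 10.4 kcal/mol; 0.1 kcal/mol apart, inside the margin.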